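In `C[Se@:8](=[O:3])[CH2:5][CH2:9]C(=O)C(F)(F)F` the selenium atom Se8 carries the oxygen O3 by a double bond and the methylene carbon C5 by a single bond; C5 is joined to a second methylene carbon, C9, and C9 bears a trifluoroacetyl group. The step is drawn as `C[Se@:8](=[O:3])[CH2:5][CH2:9]C(=O)C(F)(F)F>>C[Se:8][OH:3].O=C(C(F)(F)F)[CH:9]=[CH2:5]`. As drawn, from left to right, this step is a selenoxide syn elimination. Both C5 and C9 carry two hydrogens as drawn, and one of those on C9 is H9. Se8 has a drawn configuration in the reactant and carries no such mark on the product side. The product side holds two molecules. `C[Se:8][OH:3]` is a selenium compound with a hydroxyl group on Se8, made up of O3 and H9. `O=C(C(F)(F)F)[CH:9]=[CH2:5]` is a ketone with a vinyl group, built from C9 and C5, and a trifluoromethyl group on its carbonyl carbon. One bond forms, H9-O3, between the hydrogen from C9 and the oxygen on selenium. Two bonds break: H9-C9 and C5-Se8. C9-C5 rises to a double bond, and Se8-O3 drops to a single bond. At the transition state the reacting atoms O3, H9, C9, C5 and Se8 form a ring of five atoms. Its shape is s-trans: the non-reacting carbonyl group on C9 has its oxygen on the side of its bond to C9 away from the forming double bond C9-C5. A reaction energy here is the product side's energy less the reactant side's, taken between the separate, relaxed molecules of the two sides; everything here is at B3LYP-D3(BJ)/def2-SVP in the gas phase, the geometries and harmonic frequencies too; throughout this class one molecule becomes two. A correction of -2.4 kcal/mol leads from this step's reaction energy of 5.8 kcal/mol in electronic energy to 3.4 kcal/mol with zero-point energy. Zero-point energy is what vibrations hold even at absolute zero; two molecules made from one have fewer vibrations together than the one had. Whatever the class, over 8,144 computed steps in which one molecule becomes two, the largest with 24 non-hydrogen atoms, the median of the corrections is -3.8 kcal/mol and four in five fall between -5.0 kcal/mol and -2.4 kcal/mol; a step of an unknown class can go by this: take 3.8 kcal/mol off its electronic reaction energy, give or take 1.4 kcal/mol. Within the class, over 106 counted steps, the correction has its median at -2.3 kcal/mol; -2.7 kcal/mol to -1.9 kcal/mol holds four of five; this step's own correction lies inside that range. For a further step of the class: take 2.3 kcal/mol off its electronic reaction energy to obtain the one with zero-point energy; margin 0.4 kcal/mol, as far as that range reaches from the median; the two margins come from how far the corrections scatter; the error of the level itself is in neither. The coarser rule, worked on this step, gives 2.0 kcal/mol where the calculation has 3.4 kcal/mol: 1.4 kcal/mol apart, inside the coarser rule's margin of 1.4 kcal/mol. With the class's median instead, 5.8 kcal/mol less 2.3 kcal/mol makes 3.5 kcal/mol, 0.1 kcal/mol away from the computed 3.4 kcal/mol, inside the class's margin of 0.4 kcal/mol; of the two the class's rule lands nearer.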